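The forecaster could see the structures, the bonds that change and what was asked, and it could see no number of the calculation. The reaction in front of it was `COC(=O)[C@:9]12[C@H](SC)C[C@H:5]([CH:7]=[N:8]1)[N:3]=[N:6]2>>COC(=O)[C:9]1=[N:8][CH:7]=[CH:5]C[C@H]1SC.[N:3]#[N:6]`. As drawn, from left to right, this step is a retro-Diels-Alder loss of dinitrogen from the bicyclic adduct of an azine and an alkene.

In the reactant, C9 and C5 are the two bridgeheads of the bicycle. Three bridges of two atoms each join them: N6 and N3, then N8 and C7, then a saturated pair of carbons. C9 also carries the ester group, and the ring carbon next to it carries the methylthio group. C5 is a methine next to a methylene. As drawn, C9-N6 and N3-C5 break, and N3 and N6 leave as dinitrogen. C9-N8 rises to a double bond, C5-C7 rises to a double bond, and C7-N8 drops to a single bond. The organic product, `COC(=O)C1=NC=CC[C@H]1SC`, keeps a six-membered ring with one nitrogen atom in it.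

The forecaster reasoned that this loss of dinitrogen would be strongly downhill because a very stable triple bond would be made. It expected an early transition state with both breaking bonds only moderately stretched. A barrier low for a bond-breaking event was expected as well. The forecaster judged the two breaking bonds to be unequal. It reasoned that C9 would part from N6 with help from delocalization into the ester group and from developing conjugation with N8. It pictured C5 as a simple methine with no such help. It expected C9-N6 to be the longer of the two at the transition state.

From here on, what follows is free energy (harmonic, 1 atm) at ωB97M-V/def2-TZVP on geometries from B3LYP-D3(BJ)/def2-SVP in the gas phase, with each barrier counted from the minimum at the reactant end of the path, wherever nothing else is named. For the climb out of the bicycle, the calculation gives a barrier that comes to 7.2 kcal/mol in free energy (harmonic, 1 atm) above the minimum at the reactant end of the path at ωB97M-V/def2-TZVP//B3LYP-D3(BJ)/def2-SVP in the gas phase. The blind forecast of 15.0 kcal/mol for the barrier in free energy (harmonic, 1 atm) above the minimum at the reactant end of the path at ωB97M-V/def2-TZVP//B3LYP-D3(BJ)/def2-SVP in the gas phase lies 7.8 kcal/mol over the calculated value. The step as a whole carries a -48.2 kcal/mol reaction energy in free energy (harmonic, 1 atm) between the minima at the two ends of the path at ωB97M-V/def2-TZVP//B3LYP-D3(BJ)/def2-SVP in the gas phase.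

The geometry comes next, beginning with the bond from the ester-bearing carbon. The optimised structures have C9-N6 at 1.53 Å at the reactant end of the path and C9-N6 at 1.87 Å at the transition state. The forecast of 2.25 Å for C9-N6 is 0.38 Å longer than the calculated value. The bond at the methine carbon appears with N3-C5 at 1.51 Å at the reactant end of the path and N3-C5 at 1.72 Å at the transition state. The forecast of 2.00 Å for N3-C5 is 0.28 Å longer than the calculated value.

Distances are one measure of the saddle point, and electronic measures are another. For these, by bond order is meant the Wiberg bond order in the IAO basis, by charge the IAO charge, at B3LYP-D3(BJ)/def2-SVP. The bond order of N3-C5 at the transition state, 0.66, is larger than that of C9-N6, 0.54. Within the ring that remains, the computed saddle point has a bond order of 1.25 for C9-N8 at the transition state, a bond order of 1.63 for C7-N8 and a bond order of 1.17 for C5-C7. The departing nitrogen pair shows a bond order of 2.30 for N6-N3. The charges on those two atoms can be read at both points: N6 has a charge of -0.11 e on N6 at the reactant end of the path and a charge of -0.08 e on N6 at the transition state. Its partner N3 has a charge of -0.09 e on N3 at the reactant end of the path and a charge of -0.05 e on N3 at the transition state.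

What remains is the course of the path and the place of the saddle point on it. Along the path the bonds change in one stage. C9-N6 stands at 40% of its change in bond order at the transition state, and N3-C5 stands at 29% of its change in bond order. On average the two breaking bonds stand at 35% of their change in bond order. The blind forecast that the transition state would be early holds: this is an early transition state.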